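`C[S@:2](=[O:1])[C@@H:6]1C(=O)CCC[CH2:7]1`

Student: In this sulfoxide, which bonds have to change for the enone to come out, and how does the reaction get from one side to the other?

Start with the bonds. H7-O1 forms, H7-C7 breaks and C6-S2 breaks. The whole reaction, with labels on the reacting atoms, is `C[S@:2](=[O:1])[C@@H:6]1C(=O)CCC[CH2:7]1>>C[S:2][OH:1].O=C1CCC[CH:7]=[CH:6]1`. The starting material `C[S@:2](=[O:1])[C@H:6]1[CH2:7]CCCC1=O` is a six-membered ring ketone. Its ring carbon C6, next to the carbonyl carbon, bears the sulfur S2. That sulfur also bears a methyl group and the oxygen O1. The ring neighbour of C6 on the side away from the carbonyl group is C7, and C7 holds the hydrogen H7. In the products, the former H7 sits on O1 in `CSO`, S2-O1 drops to a single bond, sulfur has left the ring, and C7-C6 rises to a double bond in `O=C1C=CCCC1`.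

The drawing tells us what changes, and it leaves several things open. Where on the path does the transition state lie? Do the three bonds change in one go or in separate stages? How far has the hydrogen travelled when the energy is at its top? And how high is that top?

Two conventions are needed for the walk along the path. For energies, barriers are counted from the minimum at the reactant end of the path; unless something else is named they are given in electronic energy, in the gas phase, at B3LYP-D3(BJ)/def2-SVP. For the bonds, by bond order is meant the Wiberg bond order in the IAO basis.

Now stand at the reactant end and look at three things: the distance from H7 to O1, the grip of C7 on H7, and the link from C6 to sulfur. In the calculation, 2% into the stretch of the path in which the bonds change, the electronic energy at B3LYP-D3(BJ)/def2-SVP in the gas phase stands at 2.9 kcal/mol above the minimum at the reactant end of the path; H7-O1 is 1.96 Å long (bond order 0.06), H7-C7 is 1.11 Å long (0.88), C6-S2 is 2.10 Å long (0.68).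

The next thing to look for is the top of the path, and the hydrogen between its two partners there. The computed path shows that the transition state lies at 50% of the stretch of the path in which the bonds change. At that place, 50% into the stretch of the path in which the bonds change, the electronic energy at B3LYP-D3(BJ)/def2-SVP in the gas phase stands at 15.8 kcal/mol above the minimum at the reactant end of the path; H7-O1 is 1.32 Å long (bond order 0.38), H7-C7 is 1.30 Å long (0.50), C6-S2 is 2.50 Å long (0.34). For the hydrogen transfer itself, H7-C7 and H7-O1 are about equally far along at the transition state. As for the character of the saddle point, judged by how far the bond changes have come, the transition state is central.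

What about the sequence of events? Here along the path the bonds change in one stage. Each bond has its own midpoint: C6-S2 reaches half of its change at 47% of the stretch of the path in which the bonds change, and H7-C7 reaches half of its change at 51% of that stretch. For the new bond to oxygen, H7-O1 reaches half of its change at 52% of that stretch.

Now the height. The path's own top corresponds to a barrier in electronic energy above the minimum at the reactant end of the path at B3LYP-D3(BJ)/def2-SVP in the gas phase that comes to 15.8 kcal/mol. A second calculation on the same geometries yields a barrier in electronic energy above the minimum at the reactant end of the path at ωB97M-V/def2-TZVP//B3LYP-D3(BJ)/def2-SVP in the gas phase that comes to 28.3 kcal/mol.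

Finally, go to the product end and look at the same three contacts again, now asking where H7 sits and what separates C6 from S2. The optimised path has it that 98% into the stretch of the path in which the bonds change, the electronic energy at B3LYP-D3(BJ)/def2-SVP in the gas phase stands at 0.4 kcal/mol below the minimum at the reactant end of the path; H7-O1 is 0.99 Å long (bond order 0.80), H7-C7 is 1.93 Å long (0.06), C6-S2 is 2.84 Å long (0.06).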